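What sits on the reacting atoms in `C[CH2:4][OH:8].COC(C)(C)[CH:6]=[O:5]>>C[CH:4]=[O:8].COC(C)(C)[CH2:6][OH:5]`? C4 carries a methyl group, one hydrogen beside H4, and the hydroxyl group O8-H8. C6 carries a hydrogen, is double-bonded to O5, and is joined to a quaternary carbon that bears two methyl groups and a methoxy group. Which bonds have to change? H4-C4 and O8-H8 break, while H4-C6 and H8-O5 form. C4-O8 rises to a double bond, and C6-O5 drops to a single bond.

The step drawn here, read from left to right, is an uncatalysed transfer of two hydrogens from an alcohol to a carbonyl group.

What can be asked of the structures alone? The forecaster reasoned that this transfer should be expensive with no metal or acid to polarize the carbonyl. It reasoned that H4 would have to leave a carbon with only a weakly donating methyl group. It judged that the quaternary carbon should hamper the approach of the partners, and that the methoxy oxygen should make C6 a somewhat better acceptor without cancelling that cost. For the overall balance, the forecaster reasoned that swapping one aldehyde and one primary alcohol for another pair should leave the two sides close in energy. It expected two small effects to tip the balance toward the products: the methoxy oxygen should destabilize the reactant aldehyde by inductive withdrawal, and the new hydroxyl group should find an intramolecular contact with that oxygen.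

How high is the barrier, and what does that figure include? Before any number can mean anything, the convention has to be plain: unless something else is named, barriers are counted from the separated molecules and given in electronic energy, in the gas phase, at ωB97M-V/def2-TZVP//B3LYP-D3(BJ)/def2-SVP. The calculation gives a 25.7 kcal/mol barrier at ωB97M-V/def2-TZVP//B3LYP-D3(BJ)/def2-SVP in the gas phase, in electronic energy, above the separated molecules.

The blind forecast of 42.0 kcal/mol for the barrier in electronic energy above the separated molecules at ωB97M-V/def2-TZVP//B3LYP-D3(BJ)/def2-SVP in the gas phase was 16.3 kcal/mol too high.

Can a bare electronic energy be trusted as the whole story? Vibrations are the next thing to ask about, and zero-point motion brings a 23.2 kcal/mol barrier at ωB97M-V/def2-TZVP//B3LYP-D3(BJ)/def2-SVP in the gas phase, in electronic energy with zero-point energy, above the separated molecules. The enthalpy of activation is the heat content of the saddle point minus that of the starting molecules, with zero-point and thermal energy included. For this step the figure is a 22.3 kcal/mol barrier at ωB97M-V/def2-TZVP//B3LYP-D3(BJ)/def2-SVP in the gas phase, in enthalpy, above the separated molecules.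

Free energy asks for two further choices, the treatment of the low modes and the standard state. The starting figure is a 35.2 kcal/mol barrier at ωB97M-V/def2-TZVP//B3LYP-D3(BJ)/def2-SVP in the gas phase, in free energy (harmonic, 1 atm), above the separated molecules. The choice on the low modes brings a 36.0 kcal/mol barrier at ωB97M-V/def2-TZVP//B3LYP-D3(BJ)/def2-SVP in the gas phase, in free energy (low modes after Grimme, 1 atm), above the separated molecules. The choice of standard state then brings a 34.1 kcal/mol barrier at ωB97M-V/def2-TZVP//B3LYP-D3(BJ)/def2-SVP in the gas phase, in free energy (low modes after Grimme, 1 M), above the separated molecules.

Is the separated pair the only sensible place to start counting? The partners also form a complex, and that minimum offers a second zero. Counting from it, the calculation arrives at a 30.7 kcal/mol barrier at ωB97M-V/def2-TZVP//B3LYP-D3(BJ)/def2-SVP in the gas phase, in electronic energy, above the complex of the two partners. The same zero carries a 28.0 kcal/mol barrier at ωB97M-V/def2-TZVP//B3LYP-D3(BJ)/def2-SVP in the gas phase, in free energy (low modes after Grimme, 1 M), above the complex of the two partners.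

Where does the step lead?

The path has a reaction energy of -3.6 kcal/mol at ωB97M-V/def2-TZVP//B3LYP-D3(BJ)/def2-SVP in the gas phase, in electronic energy, between the minima at the two ends of the path.

The step shows a reaction energy of -3.3 kcal/mol at B3LYP-D3(BJ)/def2-SVP in the gas phase, in electronic energy, between the minima at the two ends of the path.

The two sides have a reaction energy of -3.4 kcal/mol at ωB97M-V/def2-TZVP//B3LYP-D3(BJ)/def2-SVP in the gas phase, in electronic energy, between the separate, relaxed molecules of the two sides.

The blind forecast of -4.0 kcal/mol for the reaction energy in electronic energy between the separate, relaxed molecules of the two sides at ωB97M-V/def2-TZVP//B3LYP-D3(BJ)/def2-SVP in the gas phase was 0.6 kcal/mol too low, which counts as a hit.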